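`CCC[C:3](=[O:6])/[CH:9]=[C:2](/C)[O:4][SiH:7](C)C`

A propyl group on C3 and a methyl group on C2 stand at the two ends of the carbon frame that reacts, and the silicon atom Si7 carries one hydrogen and two methyl groups in the step `CCC[C:3](=[O:6])/[CH:9]=[C:2](/C)[O:4][SiH:7](C)C>>CCC/[C:3]([O:6][SiH:7](C)C)=[CH:9]/[C:2](C)=[O:4]`. The step drawn here, read from left to right, is a 1,5-shift of a silyl group between the two oxygens of a silyl enol ether of a 1,3-dicarbonyl compound.

In the reactant, C3 is a ketone carbon: it bears the propyl group, holds O6 by a double bond and is joined to C9 by a single bond. C9 carries one hydrogen and is the middle carbon of the frame, and a double bond joins it to C2. C2 bears the methyl group and O4, and O4 links C2 to Si7. The C9-C2 double bond is drawn with C3 and O4 cis to each other. O6, C3, C9, C2 and O4 make up an open chain of five atoms, with the silicon at its O4 end. Neither molecule as drawn holds a ring. Si7 keeps its hydrogen and its two methyl groups on both sides of the arrow, and the propyl group and the methyl group on C2 stay in place as well.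

The new bond O6-Si7 forms and O4-Si7 breaks. In the same step C3-C9 rises to a double bond, C2-O4 rises to a double bond, O6-C3 drops to a single bond and C9-C2 drops to a single bond. In the product `CCC/[C:3](=[CH:9]/[C:2](C)=[O:4])[O:6][SiH:7](C)C`, O6 bears the silicon, C3 now holds a double bond to C9 with O6 drawn cis to C2, and C2 is a ketone carbon.

Gas phase, electronic energies, barriers from the reactant at its lowest located minimum; the geometries come from B3LYP-D3(BJ)/def2-SVP. This step's barrier is 7.2 kcal/mol at B3LYP/def2-SVP and 7.0 kcal/mol at B3LYP-D3(BJ)/def2-SVP: it moves by -0.2 kcal/mol. Among the 96 steps of its class computed alike the median move is -0.3 kcal/mol; between -0.8 kcal/mol and +0.4 kcal/mol lie eight of ten: this step lies inside that span. The class's median move, -0.3 kcal/mol, is small: what counts on a next step of this class computed alike is the allowance: the barrier at B3LYP/def2-SVP with the median added came within 0.7 kcal/mol of the barrier at B3LYP-D3(BJ)/def2-SVP in eight of ten or more of these steps. For this step the sum is 6.9 kcal/mol and the barrier at B3LYP-D3(BJ)/def2-SVP 7.0 kcal/mol: 0.1 kcal/mol apart, within the allowance; taken as it is, the barrier at B3LYP/def2-SVP misses that at B3LYP-D3(BJ)/def2-SVP by 0.2 kcal/mol; this step is itself among the 96 steps counted.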